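In `N/[C:9](=[CH:4]/[CH3:8])[CH:7](O)[CH3:6]` an amino group sits on C9, one end of the carbon-carbon double bond, and C4, the other end, bears one hydrogen and the methyl carbon C8. C9 is also joined to C7, which carries a hydroxyl group, one hydrogen and the methyl carbon C6. The reaction as drawn is `N/[C:9](=[CH:4]/[CH3:8])[CH:7](O)[CH3:6]>>N/[C:9]([CH:4]=[CH2:8])=[CH:7]\O.[CH4:6]`. The steps classed with this one are steps that start from one molecule, taken from two public data sets and computed anew; they share one pattern of bonds with it: a carbon-hydrogen bond forms, a carbon-carbon bond breaks, a carbon-hydrogen bond breaks, two carbon-carbon single bonds become double bonds and a carbon-carbon double bond becomes a single bond. The class takes in which changing bonds share an atom and leaves out all else in a structure; in size the members go up to 9 non-hydrogen atoms. The reactant is an open-chain amino alcohol with a chain of five carbons, C6, C7, C9, C4 and C8, and its two methyl carbons, C6 and C8, stand at the two ends of that chain, four carbon-carbon bonds apart. H8, one of the three hydrogens on C8, ends on C6: C8-H8 breaks and C6-H8 forms. C7-C6 breaks in the same step, and C6 is then the carbon of the methane product, `[CH4:6]`. C9-C4 drops to a single bond, C8-C4 rises to a double bond and C7-C9 rises to a double bond. At the saddle point the reacting atoms H8, C8, C4, C9, C7 and C6 form a ring of six atoms. The other product, `N/[C:9]([CH:4]=[CH2:8])=[CH:7]\O`, is a diene: C8 is a methylene end with two hydrogens, C4 bears one hydrogen, C9 bears the amino group, and C7 bears one hydrogen and the hydroxyl group. One level throughout, B3LYP-D3(BJ)/def2-SVP, geometries and harmonic frequencies included; 298.15 K, an ideal gas at 1 atm; in this class one molecule passes through the saddle point; each barrier is taken from the minimum at the reactant end of the path. To the electronic barrier are added the changes in zero-point energy and thermal enthalpy and the entropy term, which is minus the temperature times the change in entropy. The electronic barrier of this step, 68.9 kcal/mol, becomes 65.0 kcal/mol in free energy: the correction amounts to -3.9 kcal/mol. 30 of this class's steps give a median correction of -4.2 kcal/mol; their middle four fifths span -5.5 kcal/mol to -2.7 kcal/mol; the step told here lies inside that range. An estimate for a further step of the class: its electronic barrier with 4.2 kcal/mol taken off, give or take 1.5 kcal/mol; at least four counted steps in five bear that out. What the median correction gives here, 64.7 kcal/mol, misses the computed 65.0 kcal/mol by 0.3 kcal/mol: inside the margin. B3LYP-D3(BJ)/def2-SVP puts this step's electronic barrier too low: on the same geometries ωB97M-V/def2-TZVP gives 77.7 kcal/mol.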